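`[CH:1]#[N+:7][CH2-:8].N#CC[CH:4]=[CH2:6]>>N#CC[C@H:4]1[CH:1]=[N:7][CH2:8][CH2:6]1`

`[CH:1]#[N+:7][CH2-:8].C1CC1[CH:4]=[CH2:6]>>C1CC1[C@@H:4]1[CH:1]=[N:7][CH2:8][CH2:6]1`

As drawn, from left to right, either reaction is a 1,3-dipolar cycloaddition of a nitrile ylide to an alkene.

What stays the same in the cyanomethyl member and the cyclopropyl member is the nitrile ylide and the way it joins the alkene. The ylide is a three-atom chain: C1 carries one hydrogen and a triple bond to N7, N7 has the formal positive charge, and C8 is a methylene end with the formal negative charge. The partner in each case is a terminal alkene, with C6 as its bare methylene end and C4 as the inner carbon. Two bonds form, C1-C4 and C8-C6, and none breaks as drawn; C4-C6 drops to a single bond. The one change is the group on C4, an atom that gains a bond: a cyanomethyl group in one member, a cyclopropyl ring in the other. Each product is a five-membered ring with one nitrogen and a carbon-nitrogen double bond, and the group is a side chain on that ring.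

The level B3LYP-D3(BJ)/def2-SVP and the gas phase apply to every barrier here; both kinds of energy are computed on one set of geometries, optimised at B3LYP-D3(BJ)/def2-SVP, with the harmonic frequencies from there; gaps of 1.0 kcal/mol or less are left uncalled; a barrier means, for both members, the height above the separated molecules; the zero-point-corrected energy is the electronic energy plus the zero-point energy of the harmonic vibrations. In electronic energy the calculation gives 2.4 kcal/mol for the cyanomethyl member and 6.1 kcal/mol for the cyclopropyl member, a gap of 3.7 kcal/mol with the cyanomethyl member as the lower. For the cyanomethyl member the barrier in the zero-point-corrected energy is 4.1 kcal/mol, for the cyclopropyl member it is 7.5 kcal/mol: the two lie 3.4 kcal/mol apart, and the cyanomethyl member has the lower barrier. The change from electronic energy to the zero-point-corrected energy moves the cyanomethyl member's barrier by +1.7 kcal/mol and the cyclopropyl member's by +1.4 kcal/mol; the gap between the two, counted as the cyclopropyl member's barrier less the cyanomethyl member's, changes from +3.7 kcal/mol to +3.4 kcal/mol, by 0.3 kcal/mol. Among 84 counted pairs that 96 reactions of the class form, the same change of the kind of energy moves a barrier by 1.3 kcal/mol in the median and a pair's gap by 0.1 kcal/mol, sizes without sign; eight of ten gaps move by 0.3 kcal/mol or less; of the 57 pairs whose gap is called in electronic energy, the order in the zero-point-corrected energy is the same in 56, the reverse in none and too close to call in 1; this pair is among those counted. As for a further pair of this class, the estimate of the gap in the zero-point-corrected energy is the gap in electronic energy, to within 0.3 kcal/mol in eight cases of ten; the barriers themselves move at least twice as far: 1.3 kcal/mol in the median against 0.1 kcal/mol; how true the harmonic treatment is lies outside these numbers. This pair's gap moves by 0.3 kcal/mol, within the allowance of 0.3 kcal/mol; the cyanomethyl member has the lower barrier in electronic energy and in the zero-point-corrected energy alike: the order holds.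

How often such an estimate holds was counted on some computed cases of the class; for further cases it may hold less often.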